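Start with what the forecaster could see, and what it could not. It had the drawn structures, the list of bonds that change, the level and the medium. It had no energy, no length and no bond order from any calculation. You are in the same position for the next few minutes, so look at the drawing with me.

The whole step is `O[CH-:1][NH+:3]=[CH2:7].[H][H]>>O[CH2:1][NH:3][CH3:7]`. To fix the names, partner A is `[CH2:7]=[NH+:3][CH-:1]O`, which bears C1, N3 and C7, and partner B is `[H][H]`, which bears Ha and Hb. What does the drawing of partner A tell you? C1 carries a hydroxy group and a formal negative charge, N3 carries a formal positive charge, and C7 is a methylene end joined to N3 by a drawn double bond. Partner B is simply two hydrogen atoms joined to each other. What has to happen? C1-Hb forms, C7-Ha forms, and Hb-Ha breaks. Count the reacting atoms: C1, N3, C7, Ha and Hb make a ring of five atoms at the transition state. The product `CNCO` has no formal charges left.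

Now the reasoning from the structures alone. The forecaster pictured the two hydrogen atoms lying across the two carbon ends of partner A, and it thought that both new bonds would form in the same motion that breaks the old one. The forecaster reasoned that such an addition should be an allowed one, so it expected a barrier below that for adding hydrogen to a neutral alkene. The forecaster judged the charge-separated starting molecule to be high in energy, and it judged the saturated product to be an ordinary neutral molecule. It therefore expected a strongly exothermic step, and it inferred that the transition state should lie early. An early transition state would mean a hydrogen-hydrogen distance stretched only in part and carbon-hydrogen distances still long. The forecaster also thought, probably mistakenly, that the hydroxy group would make C1 the more nucleophilic end (a π donor on C1 more likely gives C7 that role), so it expected the contact at C7 to be the less developed of the two. On those lines it guessed a barrier, a length for C7-Ha and a length for Hb-Ha.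

What does the calculation give for the geometry? The saddle point shows 1.74 Å for C1-Hb and 1.76 Å for C7-Ha and 0.92 Å for Hb-Ha at the transition state. For scale, the path has Hb-Ha at 0.77 Å at the reactant end of the path, and it has C7-Ha at 1.11 Å at the product end of the path. How do the two carbon ends stand against each other? Here C1-Hb at the transition state, 1.74 Å, and C7-Ha, 1.76 Å, are about the same.

How far have the bonds changed? A word on the measure comes before the answer: bond orders are Wiberg bond orders in the IAO basis and charges are IAO charges, at B3LYP-D3(BJ)/def2-SVP. On that measure, on average the three forming and breaking bonds stand at 32% of their change in bond order at the transition state. As for the three bonds one against another, C1-Hb, C7-Ha and Hb-Ha are about equally far along at the transition state. And the course of the path? The path runs in one stage.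

Now you need an energy, and an energy needs a convention: energies are given in electronic energy at ωB97M-V/def2-TZVP//B3LYP-D3(BJ)/def2-SVP in the gas phase, unless something else is named, and a barrier is counted from the separated molecules. The calculation gives a barrier of 8.1 kcal/mol in electronic energy above the separated molecules at ωB97M-V/def2-TZVP//B3LYP-D3(BJ)/def2-SVP in the gas phase. Where does the cost of reaching the saddle point sit? The calculation gives 16.3 kcal/mol of electronic energy to distort partner A into its transition-state shape at B3LYP-D3(BJ)/def2-SVP in the gas phase. For the other molecule it gives 7.2 kcal/mol of electronic energy to distort partner B into its transition-state shape at B3LYP-D3(BJ)/def2-SVP in the gas phase. Set against these two costs is an electronic interaction energy of -17.8 kcal/mol between the two distorted partners at the transition state at B3LYP-D3(BJ)/def2-SVP in the gas phase.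

That leaves the guesses, one at a time. On where the saddle point lies along the path: the blind forecast that the transition state would be early holds: the saddle point is early. On the bond that breaks: the blind forecast of 0.98 Å for Hb-Ha at the transition state came out 0.06 Å too long, which counts as a hit. On the new bond at the methylene end: the forecast of 1.55 Å for C7-Ha came out 0.21 Å too short. On the height of the climb: the blind forecast of 18.0 kcal/mol for the barrier in electronic energy above the separated molecules at ωB97M-V/def2-TZVP//B3LYP-D3(BJ)/def2-SVP in the gas phase came out 9.9 kcal/mol too high.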